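Look at `COC(=O)[c:11]1cc[c:1]([O:4][CH2:9]/[CH:2]=[CH:5]/C)[cH:3][cH:6]1>>COC(=O)[C:11]1=[CH:6][C@H:3]([C@H:5](C)[CH:2]=[CH2:9])[C:1](=[O:4])C=C1`: the bond to make is C3-C5, and the bond to break is O4-C9. Let us read the left side together. O4 is an ether oxygen. It joins the ring carbon C1 to the methylene carbon C9 of a butenyl chain, and that chain has its double bond between C2 and C5, with a methyl group on C5. C3 is a ring carbon next to C1, and C6 is its neighbour on the way round to C11, which bears the ester group.

What does the right side show you? C1-O4 rises to a double bond, so the ring now holds a ketone. C9-C2 rises to a double bond and C2-C5 drops to a single bond, which leaves a vinyl group on C5. Inside the ring, C3-C1 and C3-C6 drop to single bonds, and C6-C11 rises to a double bond. C3 keeps its hydrogen and now carries the side chain through C5.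

The step drawn here, read from left to right, is a Claisen-type [3,3]-sigmatropic rearrangement of an allyl vinyl or allyl aryl ether, sulfide or amine.

Now the open questions. How high is the saddle point between these two structures? And when somebody quotes you "the barrier", which number do they mean?

The level is ωB97M-V/def2-TZVP//B3LYP-D3(BJ)/def2-SVP in the gas phase, the energies are given in electronic energy and a barrier is counted from the reactant at its lowest located minimum, unless something else is named. The path computed for this step runs through the boat saddle point. The bare electronic energy gives the step a barrier of 42.9 kcal/mol at ωB97M-V/def2-TZVP//B3LYP-D3(BJ)/def2-SVP in the gas phase, in electronic energy, above the reactant at its lowest located minimum. Next in line is the zero-point energy, with a barrier of 40.8 kcal/mol at ωB97M-V/def2-TZVP//B3LYP-D3(BJ)/def2-SVP in the gas phase, in electronic energy with zero-point energy, above the reactant at its lowest located minimum. Now take the enthalpy. Here the step carries a barrier of 40.6 kcal/mol at ωB97M-V/def2-TZVP//B3LYP-D3(BJ)/def2-SVP in the gas phase, in enthalpy, above the reactant at its lowest located minimum. Seen as a shift, going from electronic energy to enthalpy at B3LYP-D3(BJ)/def2-SVP in the gas phase lowers the barrier, counted from the reactant at its lowest located minimum, by 2.3 kcal/mol.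

What is the free energy of activation? It is the quantity that enters the rate constant of the step: the reversible work, at constant temperature and pressure, of taking the reactant to the transition state. The calculation arrives at a barrier of 41.9 kcal/mol at ωB97M-V/def2-TZVP//B3LYP-D3(BJ)/def2-SVP in the gas phase, in free energy (harmonic, 1 atm), above the reactant at its lowest located minimum. Going from electronic energy to free energy (harmonic, 1 atm) at B3LYP-D3(BJ)/def2-SVP in the gas phase moves the barrier, counted from the reactant at its lowest located minimum, by 1.0 kcal/mol: the two values count as about the same. Treat the low modes differently and you reach a barrier of 41.5 kcal/mol at ωB97M-V/def2-TZVP//B3LYP-D3(BJ)/def2-SVP in the gas phase, in free energy (low modes after Grimme, 1 atm), above the reactant at its lowest located minimum.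

What about the standard state? Change it, and the harmonic treatment gives you a barrier of 41.9 kcal/mol at ωB97M-V/def2-TZVP//B3LYP-D3(BJ)/def2-SVP in the gas phase, in free energy (harmonic, 1 M), above the reactant at its lowest located minimum. With the low modes treated as before, you read a barrier of 41.5 kcal/mol at ωB97M-V/def2-TZVP//B3LYP-D3(BJ)/def2-SVP in the gas phase, in free energy (low modes after Grimme, 1 M), above the reactant at its lowest located minimum.

Where does the step lead? The path has a reaction energy of 15.5 kcal/mol at B3LYP-D3(BJ)/def2-SVP in the gas phase, in electronic energy, between the minima at the two ends of the path. The step shows a reaction energy of 13.3 kcal/mol at ωB97M-V/def2-TZVP//B3LYP-D3(BJ)/def2-SVP in the gas phase, in electronic energy, between the minima at the two ends of the path.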